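`N#C[C:9]1=[C:11](C#N)[C@@:2]2(c3cccnc3)[CH:5]=[CH:3][C@@H:10]1[CH2:1][CH2:4]2`

One position changes in this series: the group on C2, a bridgehead carbon of the bicyclic starting material. The groups tried there are 3-pyridyl, acetoxymethyl, 3,5-difluorophenyl, 4-chlorophenyl, 1,3-dioxolan-2-yl, 4-fluorophenyl, phenyl, pentafluorophenyl, 4-pyridyl, 3-furyl and 4-bromophenyl. To a synthetic chemist this reads as a swap of one substituent on a fixed core. The 3-pyridyl member makes a good drawing to work from, with its reacting atoms numbered: `N#C[C:9]1=[C:11](C#N)[C@@:2]2(c3cccnc3)[CH:5]=[CH:3][C@@H:10]1[CH2:1][CH2:4]2>>N#C[c:9]1[c:11](C#N)[c:2](-c2cccnc2)[cH:5][cH:3][cH:10]1.[CH2:1]=[CH2:4]`.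

The core is the same in all eleven. C2 and C10 are the two bridgeheads, and three bridges of two carbons run between them. One bridge is saturated and consists of C1 and C4, with C4 on C2 and C1 on C10. A second bridge is a plain alkene with a hydrogen on each carbon. The third is an alkene with a cyano group on each carbon.

In the reaction the saturated bridge leaves. C2-C4 breaks and C10-C1 breaks. C1-C4 rises to a double bond. The two carbons go off as `C=C`, and the six ring atoms left behind end up as a benzene ring, as in `N#C[c:9]1[cH:10][cH:3][cH:5][c:2](-c2cccnc2)[c:11]1C#N`. The group on C2 stays on its carbon throughout. It starts on a bridgehead, directly on an atom whose bond to the bridge breaks, and it ends as a substituent on the new benzene ring, beside a carbon with a cyano group. C10, the other bridgehead, carries a hydrogen in every member.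

One point of bookkeeping: the acetoxymethyl member is numbered differently around the ring. Its cyano groups stand on C3 and C5, with C5 next to C2, while in the other ten they stand on C9 and C11, with C11 next to C2. The two bonds that break have the same labels everywhere.

Sorted by what is bonded directly to C2, the members fall into three groups. Eight of them attach through a carbon of a six-membered aromatic-looking ring: the phenyl member, its five halogen-bearing relatives with one halogen opposite the point of attachment or fluorines placed around the ring, and the two pyridyl members. To be exact, there are five fluorines in the pentafluorophenyl member, two of them on the carbons beside the point of attachment, and two fluorines in the 3,5-difluorophenyl member, on the carbons one step further round. In the 4-pyridyl member the ring nitrogen stands opposite the point of attachment, and in the 3-pyridyl member a single carbon separates it from the attached carbon. The 3-furyl member stands alone, attached through a carbon of a five-membered ring that holds an oxygen. The last group has a saturated carbon on C2: that carbon bears one oxygen in the acetoxymethyl member and two in the 1,3-dioxolan-2-yl member.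

Three things are open. How high is the climb for each member? Which other quantity changes along with it? And how far have the two breaking bonds come at the transition state?

Energies are given in electronic energy at ωB97M-V/def2-TZVP//B3LYP-D3(BJ)/def2-SVP in the gas phase, unless something else is named, and a barrier is counted from the reactant at its lowest located minimum. Setting a nitrogen ring beside the ester-bearing group, the barrier in electronic energy above the reactant at its lowest located minimum at ωB97M-V/def2-TZVP//B3LYP-D3(BJ)/def2-SVP in the gas phase for the 3-pyridyl member, 34.9 kcal/mol, is lower than that for the acetoxymethyl member, 37.0 kcal/mol. Across the halogen-bearing rings, the barrier in electronic energy above the reactant at its lowest located minimum at ωB97M-V/def2-TZVP//B3LYP-D3(BJ)/def2-SVP in the gas phase for the 3,5-difluorophenyl member, 36.7 kcal/mol, is higher than that for the 4-chlorophenyl member, 35.0 kcal/mol. With fluorine on every free ring carbon, the barrier in electronic energy above the reactant at its lowest located minimum at ωB97M-V/def2-TZVP//B3LYP-D3(BJ)/def2-SVP in the gas phase for the pentafluorophenyl member, 36.2 kcal/mol, is higher than that for the phenyl member, 35.0 kcal/mol. For the other nitrogen ring and the five-membered ring, the barrier in electronic energy above the reactant at its lowest located minimum at ωB97M-V/def2-TZVP//B3LYP-D3(BJ)/def2-SVP in the gas phase for the 4-pyridyl member, 35.3 kcal/mol, and that for the 3-furyl member, 34.8 kcal/mol, are about the same. For the group with two oxygens on its first carbon, the barrier in electronic energy above the reactant at its lowest located minimum at ωB97M-V/def2-TZVP//B3LYP-D3(BJ)/def2-SVP in the gas phase for the 1,3-dioxolan-2-yl member, 37.7 kcal/mol, is higher than that for the 4-fluorophenyl member, 35.0 kcal/mol. The ring with bromine comes in with a barrier of 35.1 kcal/mol in electronic energy above the reactant at its lowest located minimum at ωB97M-V/def2-TZVP//B3LYP-D3(BJ)/def2-SVP in the gas phase for the 4-bromophenyl member. Seen whole, the eleven span a range of 2.9 kcal/mol between the lowest and the highest value of the barrier in electronic energy above the reactant at its lowest located minimum at ωB97M-V/def2-TZVP//B3LYP-D3(BJ)/def2-SVP in the gas phase in the series.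

The first quantity to set beside these is the energy of the whole reaction, from the bicyclic molecule to the substituted benzene ring and the two-carbon fragment. In rising order of the reaction energy in electronic energy between the separate, relaxed molecules of the two sides at ωB97M-V/def2-TZVP//B3LYP-D3(BJ)/def2-SVP in the gas phase: the pentafluorophenyl member, 2.9 kcal/mol, and the 3-pyridyl member, 3.0 kcal/mol, and the 4-fluorophenyl member, 3.1 kcal/mol, and the phenyl member, 3.1 kcal/mol, and the 4-chlorophenyl member, 3.2 kcal/mol, and the 4-bromophenyl member, 3.3 kcal/mol, and the 3-furyl member, 3.5 kcal/mol, and the 4-pyridyl member, 3.7 kcal/mol, and the 3,5-difluorophenyl member, 3.9 kcal/mol, about the same; the acetoxymethyl member, 5.9 kcal/mol; the 1,3-dioxolan-2-yl member, 8.3 kcal/mol. Does the reaction energy go along with the barrier here?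

Among the eleven members, in every pair that differs in both, the lower barrier in electronic energy above the reactant at its lowest located minimum at ωB97M-V/def2-TZVP//B3LYP-D3(BJ)/def2-SVP in the gas phase goes with the lower reaction energy between the separate, relaxed molecules of the two sides; in thirteen further pairs the barrier differs though the reaction energy does not.

Now to the transition state and the two bonds that break. Charges are IAO charges and bond orders are Wiberg bond orders in the IAO basis, at B3LYP-D3(BJ)/def2-SVP. The transition state is central in all eleven members. How far has each of the two bonds come? For the plain phenyl ring, C2-C4 stands at 55% of its change in bond order at the transition state of the phenyl member, and C10-C1 stands at 46% of its change in bond order. With the five fluorines, C2-C4 stands at 56% of its change in bond order at the transition state of the pentafluorophenyl member, and C10-C1 stands at 45% of its change in bond order.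

The two groups with a saturated carbon on C2 get a look of their own. C2-C4 stands at 53% of its change in bond order at the transition state of the acetoxymethyl member, and C10-C1 stands at 51% of its change in bond order. At the transition state of the acetoxymethyl member, C2-C4 and C10-C1 are about equally far along. C2-C4 stands at 53% of its change in bond order at the transition state of the 1,3-dioxolan-2-yl member, and C10-C1 stands at 52% of its change in bond order. At the transition state of the 1,3-dioxolan-2-yl member, C2-C4 and C10-C1 are about equally far along.

The length of one of these bonds comes next. In rising order of the length of C10-C1 at the transition state: the pentafluorophenyl member, 1.99 Å, and the 3,5-difluorophenyl member, 2.01 Å, and the 3-furyl member, 2.01 Å, and the 4-chlorophenyl member, 2.01 Å, and the 3-pyridyl member, 2.02 Å, and the 4-bromophenyl member, 2.02 Å, and the 4-fluorophenyl member, 2.02 Å, and the 4-pyridyl member, 2.02 Å, and the phenyl member, 2.02 Å, about the same; the acetoxymethyl member, 2.09 Å, and the 1,3-dioxolan-2-yl member, 2.11 Å, about the same. Does the C10-C1 distance at the transition state go along with the barrier?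

Among the eleven members, in every pair that differs in both, the lower barrier in electronic energy above the reactant at its lowest located minimum at ωB97M-V/def2-TZVP//B3LYP-D3(BJ)/def2-SVP in the gas phase goes with the shorter C10-C1 distance at the transition state; in thirteen further pairs the barrier differs though that distance does not.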